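Notes to self, from `CN=[C:3]=[N:6]C.[O:5]=[CH:9][OH:7]>>C/N=[C:3](/[NH:6]C)[O:5][CH:9]=[O:7]`: the bonds to make are N6-H7 and C3-O5, and the bond to break is O7-H7. As drawn, from left to right, this step is an addition of a carboxylic acid to a carbodiimide over a ring of six, giving the O-acylisourea. The left side has two molecules. One is dimethylcarbodiimide: its central carbon C3 is double bonded to N6 and to a second nitrogen, and each nitrogen carries one methyl group. The other is formic acid: C9 carries one hydrogen, the carbonyl oxygen O5 and the hydroxyl oxygen O7, and H7 is bonded to O7. The right side has one molecule, the O-acylisourea. Its C3 carries O5, N6 and a double bond to the second nitrogen. N6 carries its methyl group, the former H7 and C3. O5 links C3 to C9, which now belongs to a formyl group with its own hydrogen and O7. N6-C3 drops to a single bond, O5-C9 drops to a single bond, and C9-O7 rises to a double bond. One set of geometries, optimised at B3LYP-D3(BJ)/def2-SVP, serves both levels; each reaction energy is taken between the separate, relaxed molecules of the two sides; the energies are electronic, in the gas phase. This step's reaction energy is -17.6 kcal/mol at M06-2X/def2-TZVP and -18.0 kcal/mol at ωB97M-V/def2-TZVP; the shift is -0.4 kcal/mol. In this class, with 49 steps counted, shifts run from -1.3 kcal/mol to -0.8 kcal/mol in eight cases of ten, with a median of -1.0 kcal/mol; this step, one of those counted, lies over that span. Given a further step of the class, the estimate of the reaction energy at ωB97M-V/def2-TZVP is the value at M06-2X/def2-TZVP less 1.0 kcal/mol, usually to within 0.3 kcal/mol, that span's farthest reach from its median; that margin is on the change of level alone. For this step the rule yields -17.6 kcal/mol less 1.0 kcal/mol, that is -18.6 kcal/mol; the value computed at ωB97M-V/def2-TZVP is -18.0 kcal/mol, a gap of 0.6 kcal/mol, outside the margin.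

How often such an estimate holds was counted on some computed cases of the class; for further cases it may hold less often.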